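The diene `[CH2:3]=[CH:8][C:4](=[CH2:1])OC` carries a methoxy group on C4, one of its two inner carbon atoms; the other inner atom, C8, bears a hydrogen atom, and both ends, C1 and C3, are methylene groups. In the second molecule, `CN1C(=O)[CH:5]=[CH:7]C1=O`, the double bond between C5 and C7 lies in a five-membered ring, and each of these two carbon atoms sits next to a carbonyl group of the ring, whose nitrogen atom carries a methyl group. With labels on the reacting atoms the step is written `CO[C:4]([CH:8]=[CH2:3])=[CH2:1].CN1C(=O)[CH:5]=[CH:7]C1=O>>CO[C:4]1=[CH:8][CH2:3][C@H:5]2C(=O)N(C)C(=O)[C@H:7]2[CH2:1]1`. Two bonds form, C3-C5 and C1-C7. C3-C8, C4-C1 and C5-C7 each drop to a single bond, while C8-C4 rises to a double bond. The product `CO[C:4]1=[CH:8][CH2:3][C@H:5]2C(=O)N(C)C(=O)[C@H:7]2[CH2:1]1` therefore holds a new six-membered ring joined to the five-membered ring along the bond between C5 and C7, and the methoxy group now stands on the one double bond left among the carbon atoms. At the saddle point the reacting atoms form a ring of six atoms, and its shape is endo.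

The saddle point and the minima on both sides were optimised at B3LYP-D3(BJ)/def2-SVP in the gas phase. Every other level enters as a single point on those geometries. How high is the barrier of this step, and by how much does the number differ when the level is exchanged while the structures are kept? For what comes next, energies are given in electronic energy at B3LYP-D3(BJ)/def2-SVP in the gas phase, unless something else is named, and a barrier is counted from the separated molecules.

The shifts come before the barriers themselves, and the levels are taken in the order of their names. One change leaves the basis set as it is and takes away the D3(BJ) part of the name: in electronic energy in the gas phase, the change from B3LYP-D3(BJ)/def2-SVP to B3LYP/def2-SVP//B3LYP-D3(BJ)/def2-SVP raises the barrier, counted from the separated molecules, by 12.9 kcal/mol. Another change keeps that part and exchanges the basis set alone: in electronic energy in the gas phase, the change from B3LYP-D3(BJ)/def2-SVP to B3LYP-D3(BJ)/def2-TZVP//B3LYP-D3(BJ)/def2-SVP raises the barrier, counted from the separated molecules, by 4.9 kcal/mol. The third change returns to the basis set of the geometry and exchanges the other part of the name: in electronic energy in the gas phase, the change from B3LYP-D3(BJ)/def2-SVP to ωB97X-D/def2-SVP//B3LYP-D3(BJ)/def2-SVP raises the barrier, counted from the separated molecules, by 4.7 kcal/mol.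

What, then, are the four barriers of this one saddle point? In the same order of levels, with the saddle point and the minima on both sides kept as optimised at B3LYP-D3(BJ)/def2-SVP, the barrier in electronic energy above the separated molecules in the gas phase comes to 3.5 kcal/mol at B3LYP-D3(BJ)/def2-SVP, 16.4 kcal/mol at B3LYP/def2-SVP, 8.4 kcal/mol at B3LYP-D3(BJ)/def2-TZVP and 8.2 kcal/mol at ωB97X-D/def2-SVP.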